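Exam question: trace the reaction `C=C[C:2]#[N+:7][O-:4].CC[C:9](C(F)(F)F)=[O:8]>>C=C[C:2]1=[N:7][O:4][C@@:9](CC)(C(F)(F)F)[O:8]1` from the reactant end of its path to the product end, and state its barrier.

Two bonds have to be made, C2-O8 and O4-C9, and as drawn nothing is cut apart completely: O8-C9 drops to a single bond, and C2-N7 goes from a triple to a double bond. N7-O4 is drawn as a single bond on both sides. In `C=C[C:2]#[N+:7][O-:4]`, C2 bears a vinyl group, N7 carries a formal positive charge and O4 a formal negative charge. In `CC[C:9](C(F)(F)F)=[O:8]`, C9 bears an ethyl group and a trifluoromethyl group, and O8 is the carbonyl oxygen. C2 and O4 are the two ends of a chain of three atoms, O8 and C9 are the two ends of the carbonyl group, and the drawing joins C2 to O8 and O4 to C9. The result, `C=C[C:2]1=[N:7][O:4][C@@:9](CC)(C(F)(F)F)[O:8]1`, has a ring of five atoms: C2, N7 and O4 come from the one molecule, C9 and O8 from the other. The formal charges are gone from this drawing, and C9 now holds four single bonds, to O4, to O8, to the ethyl group and to the trifluoromethyl group.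

As drawn, from left to right, this step is a 1,3-dipolar cycloaddition of a nitrile oxide to a carbonyl group.

The distances to watch along the path are those of the two new bonds. The level is B3LYP-D3(BJ)/def2-SVP in the gas phase, the energies are given in electronic energy and a barrier is counted from the complex of the two partners, unless something else is named. Bond orders are Wiberg bond orders in the IAO basis and charges are IAO charges.

Look at C2-O8 and O4-C9 on the climb: 26% of the way along the stretch of the path in which the bonds change, the electronic energy at B3LYP-D3(BJ)/def2-SVP in the gas phase lies 11.4 kcal/mol above the complex of the two partners; C2-O8 measures 2.22 Å (bond order 0.11), O4-C9 measures 2.21 Å (0.17).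

Where on this stretch does the saddle point stand? The transition state is reached at 44% of the stretch of the path in which the bonds change.

How high is this transition state? The calculation gives a 14.1 kcal/mol barrier at B3LYP-D3(BJ)/def2-SVP in the gas phase, in electronic energy, above the complex of the two partners. Beside it stands a 14.2 kcal/mol barrier at ωB97M-V/def2-TZVP//B3LYP-D3(BJ)/def2-SVP in the gas phase, in electronic energy, above the complex of the two partners.

How far have the bond changes come at the saddle point? Judged by how far the bond changes have come at the transition state, 30% on average (under 40% early, over 60% late), the transition state is early; the per cent of the stretch says where it lies on the way, which is another measure. Along the path the bonds change in one stage.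

On the product side of the saddle point, read C2-O8 and O4-C9 again: 98% of the way along the stretch of the path in which the bonds change, the electronic energy at B3LYP-D3(BJ)/def2-SVP in the gas phase lies 21.5 kcal/mol below the complex of the two partners; C2-O8 measures 1.41 Å (bond order 0.98), O4-C9 measures 1.53 Å (0.86).

At 98% of that stretch the path is not yet at its end: the energy there lies 6.1 kcal/mol above the minimum at the product end of the path. The calculation arrives at a reaction energy of -27.6 kcal/mol at B3LYP-D3(BJ)/def2-SVP in the gas phase, in electronic energy, between the minima at the two ends of the path. This step's reaction energy is better taken from ωB97M-V/def2-TZVP, which on the same geometries gives -36.7 kcal/mol.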